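In `C=C[N:9]=[N+:4]=[N-:2].FC(F)(F)C[C:8]#[CH:7]>>C=C[n:9]1[n:4][n:2][cH:7][c:8]1CC(F)(F)F`, a vinyl group sits on N9 of the azide and a trifluoroethyl group sits on C8 of the alkyne, while C7 carries a hydrogen. N9 is bonded to N4, and N4 to the terminal nitrogen N2. Two bonds form, N9-C8 and N2-C7. The product `C=C[n:9]1[n:4][n:2][cH:7][c:8]1CC(F)(F)F` holds a five-membered ring with three nitrogens in a row. The second reaction keeps the alkyne `C#CCC(F)(F)F` and replaces the vinyl group by a pentafluorophenyl group, which gives the azide `[N-:2]=[N+:4]=[N:9]c1c(F)c(F)c(F)c(F)c1F`. The one change stands directly on N9, an atom that gains a bond, with N4 between it and N2.

From the structures alone, the two groups would act on the azide in different ways. The forecaster pictured the vinyl group as a small conjugating group that would raise the azide's occupied orbitals. The forecaster reasoned that the five fluorines would lower both the occupied and the empty orbitals of the azide. The forecaster argued that the decisive interaction should be the azide's empty orbital accepting density from this alkyne. The forecaster assumed that the fluorinated ring would stabilize the negative charge building on the azide fragment, and that less distortion would be needed to reach the transition state. The forecaster concluded that the pentafluorophenyl member would have the lower barrier. The forecaster reasoned that the alkyne would be too weakly polarized to make the electronic effect large.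

The setting, unless another is named: electronic energy, ωB97M-V/def2-TZVP//B3LYP-D3(BJ)/def2-SVP, the gas phase, with a barrier measured from the separated molecules. The blind forecast that the pentafluorophenyl member would have the lower barrier holds: the barrier in electronic energy above the separated molecules at ωB97M-V/def2-TZVP//B3LYP-D3(BJ)/def2-SVP in the gas phase for the vinyl member, 20.2 kcal/mol, is higher than that for the pentafluorophenyl member, 16.9 kcal/mol. On the size of the gap: the blind forecast of 2.0 kcal/mol for the gap by which the pentafluorophenyl member would lie below the other, both barriers taken in electronic energy above the separated molecules at ωB97M-V/def2-TZVP//B3LYP-D3(BJ)/def2-SVP in the gas phase, came out 1.3 kcal/mol too small, which counts as a hit. Going from one member to the other, the barrier in electronic energy above the separated molecules at ωB97M-V/def2-TZVP//B3LYP-D3(BJ)/def2-SVP in the gas phase of the pentafluorophenyl member lies 3.3 kcal/mol below that of the vinyl member.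

The transition states come next. By bond order is meant the Wiberg bond order in the IAO basis, by charge the IAO charge, at B3LYP-D3(BJ)/def2-SVP. The changed group stands on N9, and the bond to ask about next is N9-C8, where N9-C8 at the transition state of the pentafluorophenyl member, 2.28 Å, is longer than that bond at the transition state of the vinyl member, 2.22 Å. The other forming bond joins the terminal nitrogen to the terminal carbon, and there N2-C7 at the transition state of the vinyl member, 2.12 Å, is longer than that bond at the transition state of the pentafluorophenyl member, 2.06 Å. Within the vinyl member, N9-C8 at the transition state of the vinyl member, 2.22 Å, is longer than N2-C7, 2.12 Å. By progress along each bond, N2-C7 and N9-C8 are about equally far along at the transition state of the vinyl member. Within the pentafluorophenyl member, N2-C7 at the transition state of the pentafluorophenyl member, 2.06 Å, is shorter than N9-C8, 2.28 Å. As for the place on the path, the transition state is early in both members. On the four atoms that take up the new bonds, the two members are about the same in the charge on N9, the charge on N2, the charge on C8 and the charge on C7, all at the transition state. Where the step ends, the reaction energy in electronic energy between the separate, relaxed molecules of the two sides at ωB97M-V/def2-TZVP//B3LYP-D3(BJ)/def2-SVP in the gas phase for the vinyl member, -71.7 kcal/mol, and that for the pentafluorophenyl member, -71.9 kcal/mol, are about the same. A second pair of barriers comes from the geometry's own level: the barrier in electronic energy above the separated molecules at B3LYP-D3(BJ)/def2-SVP in the gas phase for the pentafluorophenyl member, 10.2 kcal/mol, is lower than that for the vinyl member, 13.9 kcal/mol.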